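The reactant `Cc1c2n(c3ccccc13)CC[N:7](CCC[CH2:8][Br:3])[C@H]2c1ccccn1` carries bromine, Br3, on the methylene carbon C8 at the far end of a four-carbon chain. The other end of that chain is bonded to the ring nitrogen N7, a tertiary amine nitrogen with two further carbon neighbours: a ring methylene and the ring carbon that bears the pyridine ring and joins the methyl-substituted indole unit. C8 has two hydrogens and one carbon besides Br3.

What forms from it? The products are `Cc1c2n(c3ccccc13)CC[N+:7]1(CCC[CH2:8]1)[C@H]2c1ccccn1` and `[Br-:3]`. In kind, the step is a cyclisation in which an amine displaces bromide from its own chain. N7-C8 forms and C8-Br3 breaks in the same step. The product holds a new five-membered ring, its nitrogen bears a positive charge, and bromide stands as the anion.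

How high and how stretched should the transition state be? The forecaster reasoned that charges developing in a neutral molecule would have nothing around them to stabilise them. It thought the short tether would bend the attack away from a straight line. The forecaster argued that the groups around N7 would cost some energy. The forecaster judged the barrier by balancing these factors. The forecaster expected C8-Br3 to be stretched considerably at the saddle point because the leaving group should be well detached before the charges are stabilised. The forecaster expected N7-C8 to be substantially formed there but clearly partial.

What do the two bonds look like at the transition state? GFN2-xTB yielded the bond orders, of Wiberg's kind. The computation yields C8-Br3 measuring 1.95 Å at the reactant end of the path and N7-C8 measuring 1.54 Å at the product end. The computed saddle point has lengths of 1.99 Å for N7-C8 and 2.55 Å for C8-Br3 in the transition structure. Its two reacting bonds carry a bond order of 0.37 for N7-C8 and a bond order of 0.51 for C8-Br3. As for the forming bond, the forecast of 2.05 Å for N7-C8 ended up 0.06 Å too long. The guess of 2.60 Å for C8-Br3 was 0.05 Å too long.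

How high is the climb? Barriers count from the path's first minimum, as gas-phase free energy (298 K, 1 atm, Grimme's treatment of low modes), where nothing else is named. The origin of both geometries and energies is OrbMol v2, which is a neural network potential. The saddle point stands at a barrier of 27.4 kcal/mol. The blind forecast of 26.0 kcal/mol for the barrier ended up 1.4 kcal/mol too low. On the product side comes a 4.3 kcal/mol reaction energy, from one end of the path to the other, where the products remain together as an ion pair. The barrier rests on a single initial conformer. The potential aims to copy ωB97M-V in def2-TZVPD. The reaction energy is uphill only because nothing solvates the ions in the gas phase: in a polar solvent such a ring closure runs downhill, to the ammonium salt.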